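I start with what is drawn. One reaction is `COc1cccc([N:7]=[N+:9]=[N-:8])c1.C/[CH:6]=[CH:2]\C=O>>COc1cccc([N:7]2[N:9]=[N:8][C@@H:6](C)[C@H:2]2C=O)c1`. The other is `C[Si](C)(C)[N:7]=[N+:9]=[N-:8].C/[CH:6]=[CH:2]\C=O>>C[Si](C)(C)[N:7]1[N:9]=[N:8][C@@H:6](C)[C@H:2]1C=O`. The second molecule is the same in both: `C/[CH:6]=[CH:2]\C=O`. C2 carries the aldehyde group. C6 carries the methyl group. The azide has three nitrogens in a row. N8 is the free end. N7 is the other end, and it carries the group that varies: a 3-methoxyphenyl ring in `COc1cccc([N:7]=[N+:9]=[N-:8])c1`, a trimethylsilyl group in `C[Si](C)(C)[N:7]=[N+:9]=[N-:8]`. I fix the bonds next. N7-C2 forms. N8-C6 forms. The new ring has five atoms: N7, N9, N8, C6 and C2. I note the position. The change sits directly on N7, an atom that takes on a new bond. Nothing else differs between the two reactions.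

What would such a change do? The forecaster reasoned that the filled orbital of the azide would feed the empty orbital of the other molecule. The forecaster thought that the aryl ring would hold the azide in a delocalized ground state. It reasoned that bending N7 would have to break part of that delocalization. It argued that electropositive silicon would make the azide richer in electrons and lift its filled level. It assumed that silicon would have no pi system to give up when N7 bends. The forecaster concluded that the trimethylsilyl member would have the lower barrier, and it guessed a definite size for the gap.

What follows is electronic energy at ωB97M-V/def2-TZVP on geometries from B3LYP-D3(BJ)/def2-SVP in the gas phase, with each barrier counted from the separated molecules, wherever nothing else is named. The blind forecast that the trimethylsilyl member would have the lower barrier does not hold: the barrier in electronic energy above the separated molecules at ωB97M-V/def2-TZVP//B3LYP-D3(BJ)/def2-SVP in the gas phase for the 3-methoxyphenyl member, 19.1 kcal/mol, is lower than that for the trimethylsilyl member, 20.2 kcal/mol. On the size of the gap, the blind forecast of 2.5 kcal/mol for the gap by which the trimethylsilyl member would lie below the other, both barriers taken in electronic energy above the separated molecules at ωB97M-V/def2-TZVP//B3LYP-D3(BJ)/def2-SVP in the gas phase, came out 3.6 kcal/mol too large. Side by side, the barrier in electronic energy above the separated molecules at ωB97M-V/def2-TZVP//B3LYP-D3(BJ)/def2-SVP in the gas phase of the 3-methoxyphenyl member lies 1.1 kcal/mol below that of the trimethylsilyl member.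

Now each transition state. Bond orders are Wiberg bond orders in the IAO basis and charges are IAO charges, at B3LYP-D3(BJ)/def2-SVP. The group stands on N7. The bond to ask about now is N7-C2. At the transition state of the 3-methoxyphenyl member, N7-C2 is less advanced than N8-C6. How evenly do the two forming bonds move in each member? The synchronicity at the transition state of the trimethylsilyl member, 0.86, is larger than that at the transition state of the 3-methoxyphenyl member, 0.80. I take the shared quantities in one line: the two members are about the same in the mean share of their change in bond order that the two forming bonds have made, the charge on C2 and the charge on C6, all at the transition state. What differs at N7, the atom that bears the group? The charge on N7 at the transition state of the trimethylsilyl member, -0.40 e, is more negative than that at the transition state of the 3-methoxyphenyl member, -0.16 e.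

Where does each step end? The reaction energy in electronic energy between the separate, relaxed molecules of the two sides at ωB97M-V/def2-TZVP//B3LYP-D3(BJ)/def2-SVP in the gas phase for the trimethylsilyl member, -22.7 kcal/mol, is higher than that for the 3-methoxyphenyl member, -29.2 kcal/mol. I look again at the two barriers: the barrier in electronic energy above the separated molecules at B3LYP-D3(BJ)/def2-SVP in the gas phase for the trimethylsilyl member, 14.4 kcal/mol, and that for the 3-methoxyphenyl member, 13.8 kcal/mol, are about the same.

Now N8, the free end of the azide. The charge on N8 at the transition state of the 3-methoxyphenyl member, -0.16 e, is more positive than that at the transition state of the trimethylsilyl member, -0.21 e. Does the charge on N8 go along with the barrier in this pair?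

In this pair the lower barrier in electronic energy above the separated molecules at ωB97M-V/def2-TZVP//B3LYP-D3(BJ)/def2-SVP in the gas phase goes with the less negative charge on N8 at the transition state.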